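The bonds to be made and broken can be read from the labels of `C[C:7]#[N+:1][CH2-:9].C/[CH:8]=[N:4]/C>>C[C:7]1=[N:1][CH2:9][N:4](C)[C@H:8]1C`. The step drawn here, read from left to right, is a 1,3-dipolar cycloaddition of a nitrile ylide to an imine. Two bonds must be made, C7-C8 and C9-N4, and none breaks outright: C8-N4 drops to a single bond. The nitrile ylide, `C[C:7]#[N+:1][CH2-:9]`, is a three-atom chain: C7 carries a methyl group and a triple bond to N1, which bears the positive charge, and N1 is joined to C9, a methylene end with the negative charge. The imine, `C/[CH:8]=[N:4]/C`, has a methyl group and a hydrogen on C8 and a methyl group on N4. New in the product is a five-membered ring of C7, N1, C9, N4 and C8, with a carbon-nitrogen double bond between C7 and N1, a neutral N1 and a stereocentre at C8. Electronic energies in the gas phase, barriers from the separated molecules; both levels on geometries from B3LYP-D3(BJ)/def2-SVP. From B3LYP/def2-SVP to B3LYP-D3(BJ)/def2-SVP this step's barrier goes from 12.0 kcal/mol to 4.7 kcal/mol: by -7.3 kcal/mol. That move has a median of -7.0 kcal/mol in its class (30 steps computed alike) and runs from -8.2 kcal/mol to -6.1 kcal/mol in eight of ten: this step lies inside that span. The barrier at B3LYP/def2-SVP with the class's median added came within 1.2 kcal/mol of the barrier at B3LYP-D3(BJ)/def2-SVP in eight of ten or more of these steps: allow for as much on a next step of the class. This step itself: 12.0 kcal/mol at B3LYP/def2-SVP against 4.7 kcal/mol at B3LYP-D3(BJ)/def2-SVP, 7.3 kcal/mol apart; with the median added 5.0 kcal/mol, 0.3 kcal/mol apart: within the allowance. This step is one of the 30 steps counted.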